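The forecaster could see the structures, the bonds that change, the level and the medium; it could see no number of the calculation.

The reaction as drawn is `C(C)(C)(C)O/N=C1/[C@@H]2[C@H](c3ccc(Cl)cc3)CC[N:3](C2)C1.C([CH2:2][Br:6])=C>>C=C[CH2:2][N@+:3]12CC[C@@H](c3ccc(Cl)cc3)[C@H](C1)/C(=N/OC(C)(C)C)C2.[Br-:6]`.

The change drawn is an SN2 attack on an alkyl halide by a tertiary amine.

Which atoms take part? In the reactants N3 is a ring nitrogen bonded to three carbons, and C2 is the methylene of the allyl bromide that carries Br6. N3-C2 forms and C2-Br6 breaks.

What would set the height of the barrier? The forecaster reasoned that two neutral molecules must reach a strongly charge-separated transition state with nothing to stabilise the developing charges. It reasoned that this would keep the barrier up. The forecaster expected an exposed lone pair on the caged nitrogen to lower the barrier. The vinyl group beside the carbon under attack should help too, and bromide should help as a good leaving group. The large substrate should further stabilise the charge-separated structure. The oxime ether carbon near the nitrogen should slightly reduce its nucleophilicity.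

What would the two bonds look like? The forecaster argued that much of the stretching of the carbon-bromine bond would come before enough charge had built up. It expected that bond to be stretched beyond its normal length, and it expected the forming nitrogen-carbon bond to be longer than in a finished ammonium. The forecaster guessed a figure for the barrier, and it guessed a length for each of the two bonds.

Both geometries and energies rest on a neural network potential, OrbMol v2.

Counting starts at the separated molecules, in gas-phase electronic energy, if nothing else is said.

What is the barrier? The computation yields a barrier that comes to 21.6 kcal/mol. The blind forecast of 11.0 kcal/mol for the barrier was 10.6 kcal/mol too low. The path started from one starting conformer.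

What does the saddle point look like? GFN2-xTB provided the Wiberg bond orders and the charges. Across the three reacting atoms the computed structure shows N3-C2-Br6 at 165° in the transition structure. The two changing bonds carry a bond order of 0.36 for N3-C2 at the transition state and a bond order of 0.45 for C2-Br6.

How long is the new bond? The computed structures show N3-C2 at 1.51 Å at the product end of the path and N3-C2 measuring 1.97 Å at the saddle point. The guess of 2.07 Å for N3-C2 was 0.10 Å too long.

Now the bond to bromine. Its two computed values are C2-Br6 measuring 1.96 Å at the path's start and C2-Br6 measuring 2.55 Å in the transition structure. The guess of 2.47 Å for C2-Br6 ended up 0.08 Å too short. The potential stands in for ωB97M-V/def2-TZVPD.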